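`[N-:4]=[N+:7]=[O:2].C[C:6]#[C:9]c1ccc(Br)cc1`

Two bonds have to be made, O2-C6 and N4-C9, in `[N-:4]=[N+:7]=[O:2].C[C:6]#[C:9]c1ccc(Br)cc1>>C[c:6]1[o:2][n:7][n:4][c:9]1-c1ccc(Br)cc1`. I read the ends of each partner. O2 and N4 are the two terminal atoms of the chain O2, N7, N4. C6 and C9 are the two alkyne carbons. C6 carries the methyl group and C9 carries the bromophenyl group. C6-C9 is drawn as a triple bond on the left and stands as a ring bond on the right. The drawn product has a ring of five atoms: O2, N7, N4, C9, C6.

The step drawn here, read from left to right, is a 1,3-dipolar cycloaddition of nitrous oxide to an alkyne.

Now I want the height of the climb. Which number is the climb, though? Which kind of energy do I quote? Does the value move when I pass from one kind of energy to the next? Does it move when I change the method and keep the geometries? I take these questions in order and finish each one before I open the next.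

Unless something else is named, barriers are counted from the complex of the two partners and given in electronic energy, in the gas phase, at ωB97M-V/def2-TZVP//B3LYP-D3(BJ)/def2-SVP. I start from that convention, and the calculation finds a barrier that comes to 32.7 kcal/mol in electronic energy above the complex of the two partners at ωB97M-V/def2-TZVP//B3LYP-D3(BJ)/def2-SVP in the gas phase.

I go on one kind of energy at a time. Zero-point energy comes in, and I note a barrier that comes to 32.8 kcal/mol in electronic energy with zero-point energy above the complex of the two partners at ωB97M-V/def2-TZVP//B3LYP-D3(BJ)/def2-SVP in the gas phase. Enthalpy is the next kind, and I write down a barrier that comes to 31.7 kcal/mol in enthalpy above the complex of the two partners at ωB97M-V/def2-TZVP//B3LYP-D3(BJ)/def2-SVP in the gas phase.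

The free energy of activation is the Gibbs energy of the saddle point minus that of the starting minimum, at a stated temperature and standard state. With harmonic modes I have a barrier that comes to 36.1 kcal/mol in free energy (harmonic, 1 atm) above the complex of the two partners at ωB97M-V/def2-TZVP//B3LYP-D3(BJ)/def2-SVP in the gas phase. The low modes get their own treatment, and the step then shows a barrier that comes to 34.6 kcal/mol in free energy (low modes after Grimme, 1 atm) above the complex of the two partners at ωB97M-V/def2-TZVP//B3LYP-D3(BJ)/def2-SVP in the gas phase.

The standard state is the last thing to change. The harmonic treatment gives a barrier that comes to 36.1 kcal/mol in free energy (harmonic, 1 M) above the complex of the two partners at ωB97M-V/def2-TZVP//B3LYP-D3(BJ)/def2-SVP in the gas phase. The treatment of the low modes gives a barrier that comes to 34.6 kcal/mol in free energy (low modes after Grimme, 1 M) above the complex of the two partners at ωB97M-V/def2-TZVP//B3LYP-D3(BJ)/def2-SVP in the gas phase.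

Now I keep the geometries and change the method. Keeping the structures of the saddle point and of the minima on both sides as B3LYP-D3(BJ)/def2-SVP gave them, the barrier in electronic energy above the complex of the two partners in the gas phase is 29.0 kcal/mol at B3LYP-D3(BJ)/def2-SVP, 26.8 kcal/mol at B3LYP-D3(BJ)/6-31G(d), 35.7 kcal/mol at M06-2X/def2-TZVP, 29.4 kcal/mol at PBE0-D3(BJ)/def2-SVP and 32.7 kcal/mol at ωB97M-V/def2-TZVP.

I set three of these against the method of the geometries, one at a time. With B3LYP-D3(BJ)/def2-SVP as the reference, B3LYP-D3(BJ)/6-31G(d)//B3LYP-D3(BJ)/def2-SVP gives a barrier, counted from the complex of the two partners, that is 2.2 kcal/mol lower, in electronic energy in the gas phase. Next, with B3LYP-D3(BJ)/def2-SVP as the reference, M06-2X/def2-TZVP//B3LYP-D3(BJ)/def2-SVP gives a barrier, counted from the complex of the two partners, that is 6.7 kcal/mol higher, in electronic energy in the gas phase. Then, with B3LYP-D3(BJ)/def2-SVP as the reference, PBE0-D3(BJ)/def2-SVP//B3LYP-D3(BJ)/def2-SVP moves the barrier, counted from the complex of the two partners, by no more than 0.4 kcal/mol, in electronic energy in the gas phase: the two values count as about the same.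

Where does the step lead? It ends with a reaction energy of -42.6 kcal/mol in electronic energy between the minima at the two ends of the path at ωB97M-V/def2-TZVP//B3LYP-D3(BJ)/def2-SVP in the gas phase. The path also shows a reaction energy of -39.7 kcal/mol in electronic energy between the minima at the two ends of the path at B3LYP-D3(BJ)/def2-SVP in the gas phase.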